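`[H]/N=[C:5](/C)[O:7][CH2:1][CH:3]=C`

The bonds that have to be made and broken join the labelled atoms C1, C3, C5 and O7 of `[H]/N=[C:5](/C)[O:7][CH2:1][CH:3]=C>>[O:7]=[CH2:1].[H]/N=[C:5](/C)[CH:3]=C`. A class here gathers steps in which the same bonds change; in this step a carbon-carbon bond forms, a carbon-carbon bond breaks, a carbon-oxygen bond breaks and a carbon-oxygen single bond becomes a double bond; its fellow members are steps that start from one molecule, from two public data sets, recomputed here. For the class it counts which bonds change and which of them share an atom, nothing else in the molecule; no member has more than 10 non-hydrogen atoms. The reactant is a single open-chain molecule, an imidate. C5 carries a methyl group, a double bond to a nitrogen that bears one hydrogen, and a single bond to O7. O7 links C5 to the methylene carbon C1, and C1 is bonded to C3, the inner carbon of a terminal vinyl group. C5 and C3 share no bond in the reactant: three bonds separate them, through O7 and C1. In the one step, C5-O7 and C1-C3 break while C5-C3 forms, and C1-O7 rises to a double bond. At the saddle point, C1, C3, C5 and O7 form a ring of four atoms. The products are two separate molecules. One is formaldehyde, made up of C1 and O7. The other is an imine, whose new C5-C3 bond attaches the vinyl group directly to the imine carbon, so that C5 now bears the methyl group, the nitrogen and C3. The geometries come from B3LYP-D3(BJ)/def2-SVP; the barriers, electronic energies in the gas phase, count from the minimum at the reactant end of the path. This step's barrier reads 92.0 kcal/mol at B3LYP/def2-SVP and 90.4 kcal/mol at B3LYP-D3(BJ)/def2-SVP, a move by -1.6 kcal/mol. In its class, 107 steps computed alike, the same change comes to -1.2 kcal/mol in the median and to between -2.2 kcal/mol and -0.3 kcal/mol in eight of ten: this step lies inside that span. The barrier at B3LYP-D3(BJ)/def2-SVP of a next step computed alike is estimated by its barrier at B3LYP/def2-SVP with the class's median added, give or take 1.0 kcal/mol: in the class itself that held for eight of ten or more of the steps. Taken as it is, this step's barrier at B3LYP/def2-SVP misses the one at B3LYP-D3(BJ)/def2-SVP by 1.6 kcal/mol; with the median added the sum reads 90.8 kcal/mol and misses by 0.4 kcal/mol: within the allowance. This step belongs to the 107 steps counted.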